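`CC(=O)OC[C:9](=[O:10])[CH:7]=[C:4]=[O:6].[CH:3]#[CH:5]>>CC(=O)OC[c:9]1[o:10][cH:3][cH:5][c:4](=[O:6])[cH:7]1`

`Fc1cc(F)cc([C:9]([CH:7]=[C:4]=[O:6])=[O:10])c1.[CH:3]#[CH:5]>>Fc1cc(F)cc(-[c:9]2[cH:7][c:4](=[O:6])[cH:5][cH:3][o:10]2)c1`

As drawn, from left to right, either reaction is a [4+2] cycloaddition of an alpha-oxoketene with an alkyne to a 4H-pyran-4-one.

The two reactions differ at a single place, the group on C9: an acetoxymethyl group in the acetoxymethyl member and a 3,5-difluorophenyl group in the 3,5-difluorophenyl member. In the acetoxymethyl member, C9 is bonded to a methylene carbon that carries the oxygen of an acetate ester. In the 3,5-difluorophenyl member, C9 is bonded directly to a benzene ring with fluorine on both positions meta to C9. The rest of the two alpha-oxoketenes is identical: C9 is a ketone carbon, doubly bonded to O10 and singly bonded to C7; C7 bears one hydrogen and is doubly bonded to C4, the ketene carbon, which is doubly bonded to O6. The partner in both reactions is ethyne, with C3 and C5 joined by a triple bond and one hydrogen on each. Two bonds form: O10-C3 and C4-C5. As drawn, no bond breaks outright. O10-C9 drops to a single bond, C9-C7 rises to a double bond, C7-C4 drops to a single bond, and C3-C5 drops to a double bond. The changed group stands on C9, an atom that gains no new bond and is directly bonded to O10, one end of a forming bond. Each product contains a six-membered ring of O10, C3, C5, C4, C7 and C9, with O6 as the carbonyl oxygen on C4 and the changed group on C9.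

A gap is called only where it is larger than 1.0 kcal/mol; both members' barriers are counted from the separated molecules; one set of geometries, from B3LYP-D3(BJ)/def2-SVP, serves both kinds of energy, and the harmonic frequencies come from there too; the numbers compared are barriers at B3LYP-D3(BJ)/def2-SVP in the gas phase; to get the zero-point-corrected energy, the harmonic vibrations' zero-point energy is added to the electronic energy. In electronic energy one finds a barrier of 15.9 kcal/mol for the acetoxymethyl member and of 14.4 kcal/mol for the 3,5-difluorophenyl member; between the two lies a gap of 1.5 kcal/mol, the 3,5-difluorophenyl member being the lower. The barriers in the zero-point-corrected energy are 17.1 kcal/mol for the acetoxymethyl member and 15.6 kcal/mol for the 3,5-difluorophenyl member; the 3,5-difluorophenyl member's is the lower by 1.5 kcal/mol. The acetoxymethyl member's barrier moves by +1.2 kcal/mol from electronic energy to the zero-point-corrected energy, the 3,5-difluorophenyl member's by +1.2 kcal/mol; the gap, the 3,5-difluorophenyl member's barrier less the acetoxymethyl member's, stays at -1.5 kcal/mol: no move, to the tenth. Across 299 counted pairs of 216 reactions in this class, the sizes of the moves have these medians: 1.0 kcal/mol for a barrier, 0.1 kcal/mol for a gap; for eight of ten gaps the move is 0.2 kcal/mol or less; the order that is called in electronic energy, in 196 pairs, stands in the zero-point-corrected energy in 194, is turned round in none and is too close to call in 2; this pair is among those counted. Turning to a further pair of the class, the gap in electronic energy carries over to the zero-point-corrected energy as it is, within 0.2 kcal/mol in eight cases of ten; against a gap's 0.1 kcal/mol, a barrier's own median move is 1.0 kcal/mol: twice as much or more; these numbers are on the change of the kind of energy alone, not on how true the harmonic treatment is. The gap of this pair moves by 0.0 kcal/mol, which lies within the 0.2 kcal/mol of eight in ten; and the order stands: the lower barrier is the 3,5-difluorophenyl member's in electronic energy and in the zero-point-corrected energy.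

How often such an estimate holds was counted on some computed cases of the class; for further cases it may hold less often.

On the same geometries the more reliable ωB97M-V/def2-TZVP gives electronic barriers of 22.5 kcal/mol for the acetoxymethyl member and 22.3 kcal/mol for the 3,5-difluorophenyl member. By those values the two barriers are too close to rank. With zero-point energy, by the same corrections as above, they become 23.7 kcal/mol for the acetoxymethyl member and 23.5 kcal/mol for the 3,5-difluorophenyl member, so there the two barriers are too close to rank.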